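What does the step `CC[C@:9](C)([CH2:5][CH:6]=[CH2:3])[CH:2]=[CH2:8]>>CC/[C:9](C)=[CH:2]/[CH2:8][CH2:3][CH:6]=[CH2:5]` do to its bonds, and how high is its barrier?

C9 is a quaternary carbon with four different groups: a methyl group, an ethyl group, a vinyl group made of C2 and C8, and an allyl group made of C5, C6 and C3. C5 is the methylene group of that allyl arm, bonded directly to C9. C6 is a methine carbon, and C3 and C8 are the methylene ends of the two terminal double bonds. Read along the skeleton, the atoms run C3, C6, C5, C9, C2, C8: two double bonds, with the single bond C5-C9 in the middle of the chain. This is the six-carbon unit of a Cope rearrangement, and the product as drawn shows that rearrangement.

The two methylene ends are joined in the product: C3-C8 forms. C5-C9 breaks. On the allyl arm, C6-C5 rises to a double bond and C3-C6 drops to a single bond. On the vinyl arm, C9-C2 rises to a double bond and C2-C8 drops to a single bond. One bond forms, one breaks, and each structure as drawn has two double bonds. In the product, C9 is a carbon of a double bond and is no longer a stereocentre. C8 and C3 are neighbouring methylene groups that link C2 to C6, and C5 is a terminal methylene end. At the transition state the reacting atoms form a ring of six atoms, a boat.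

Energies are electronic, at B3LYP-D3(BJ)/def2-SVP; the barrier is counted from the minimum at the reactant end of the path; each number in a solvent rests on single points at the gas-phase geometries and is set against the gas phase; 0.5 kcal/mol or less counts as about the same.

The calculation gives this rearrangement a barrier of 38.4 kcal/mol in the gas phase.

In acetonitrile the conductor-like model lowers the barrier by 0.2 kcal/mol and SMD lowers it by 0.6 kcal/mol: the first counts as about the same as in the gas phase.

In toluene the conductor-like model lowers the barrier by 0.1 kcal/mol and SMD lowers it by 0.5 kcal/mol: both count as about the same as in the gas phase.

In the conductor-like model the barrier comes out about the same in acetonitrile and in toluene: 0.1 kcal/mol apart.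

The methyl and ethyl groups stay on C9 through the step.

The charges are IAO charges.

The labelled atoms are the six chain carbons C3, C6, C5, C9, C2 and C8, and the bonds that change at them are C3-C8, which forms, C5-C9, which breaks, C6-C5 and C9-C2, which each rise to a double bond, and C3-C6 and C2-C8, which each drop to a single bond.

Signs aside, the labelled atoms bear about as much charge at the transition state as at the reactant end of the path.

Of every 100 steps computed alike whose labelled atoms bear about as much charge, signs aside, at the transition state, acetonitrile in the conductor-like model lowers the barrier in 51, leaves it about the same in 33 and raises it in 16: this step is one of the 33 with about the same barrier; in SMD acetonitrile lowers this step's barrier. For steps of this kind the more reliable ωB97M-V/def2-TZVP puts the gas-phase barrier about 7 kcal/mol higher than B3LYP-D3(BJ)/def2-SVP does, which would make it about 45 kcal/mol for this step.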